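Bonds to make and break, reading `OCCCc1nnc([S@:2]([CH2:4][CH:5]=[CH2:9])=[O:6])n1C1CCCCC1>>c1([S:2][O:6][CH2:9][CH:5]=[CH2:4])n(c(nn1)CCCO)C1CCCCC1`: C9-O6 forms and C4-S2 breaks. As drawn, the step is a [2,3]-sigmatropic shift of an allyl sulfoxide.

What is attached to the reacting atoms? In the reactant, S2 is bonded to O6 and to C4, a methylene carbon joined to C5, and C5 is doubly bonded to the terminal C9. S2 is also bonded to a ring carbon. That ring is a five-membered triazole; one of its nitrogens carries a cyclohexyl group, and its other carbon carries a hydroxypropyl chain. In the product, O6 is bonded to both S2 and C9, and the double bond lies between C4 and C5. Comparing the drawings, S2-O6 turns into a single bond, C9-C5 turns into a single bond, and C5-C4 turns into a double bond.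

Open questions: how stretched is C4-S2 at the transition state, how close are C9 and O6 there, and how far has each bond changed?

Lengths come next. The optimised reactant has C4-S2 at 1.82 Å at the path's start. The saddle point has lengths of 2.06 Å for C9-O6 and 2.40 Å for C4-S2 at the transition state. The product has C9-O6 measuring 1.45 Å at the path's product end.

For how far each bond has changed, note that GFN2-xTB yielded the Wiberg bond orders. The two drawn bonds come out with a C9-O6 bond order of 0.30 at the saddle point and a C4-S2 bond order of 0.39. In the same structure I note an S2-O6 bond order of 1.59, a C5-C4 bond order of 1.46 and a C9-C5 bond order of 1.49.

How large is the barrier, and where does the product lie? For the energies, counting starts at the reactant-side minimum, in gas-phase electronic energy, unless noted. The source of the energies and coordinates is the neural network potential OrbMol v2. The calculation puts this step at a 23.2 kcal/mol barrier. For the product side, my notes get a -3.5 kcal/mol reaction energy, from start to end of the path. The barrier is that of one initial conformer. The potential mimics ωB97M-V/def2-TZVPD. A fit to DFT on steps of this kind lowered the energy of the saddle point by three tenths of a kcal/mol. The gas-phase reaction energy does not settle the direction: in solution an allylic sulfoxide is usually more stable than its sulfenate, though less so with an electron-poor ring on sulfur.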